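`CC(=O)OC[C:10]1([Se@:5](C)=[O:4])CC[CH2:7]1`

The starting molecule is `CC(=O)O[CH2:9][C:10]1([Se@@:5](C)=[O:4])CCC1`, a selenoxide built on a four-membered carbocycle. Ring carbon C10 is quaternary: it bears the selenium atom Se5, which carries a methyl group and the oxygen O4, and it bears an acetoxymethyl arm, while its two remaining bonds run to ring methylene carbons. Two kinds of carbon with hydrogen therefore stand next to C10. C9 is the methylene carbon of the arm and also holds the acetate oxygen, and C7 is one of the ring methylene carbons. Both H9 and H7 are drawn moving to the same acceptor, O4.

Path 1 is drawn as `CC(=O)O[CH2:9][C:10]1([Se@@:5](C)=[O:4])CCC1>>CC(=O)O[CH:9]=[C:10]1CCC1.C[Se:5][OH:4]`: H9-C9 breaks, H9-O4 forms, C10-Se5 breaks, Se5-O4 drops to a single bond, and C9-C10 rises to a double bond. Path 2 is drawn as `CC(=O)OC[C:10]1([Se@:5](C)=[O:4])CC[CH2:7]1>>CC(=O)OC[C:10]1=[CH:7]CC1.C[Se:5][OH:4]`: H7-C7 breaks, H7-O4 forms, C10-Se5 breaks, Se5-O4 drops to a single bond, and C7-C10 rises to a double bond. The selenoxides drawn for the two paths are mirror images, and either enantiomer can take either path. The fork lies in which neighbour of C10 gives up its hydrogen. Both routes release `C[Se:5][OH:4]`, the selenium fragment in which O4 now carries the hydrogen. Path 1 leaves `CC(=O)O[CH:9]=[C:10]1CCC1`, an enol ester with its double bond outside the ring and the acetate oxygen on C9. Path 2 leaves `CC(=O)OC[C:10]1=[CH:7]CC1`, with its double bond inside the four-membered ring and the acetoxymethyl arm still on C10.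

From the structures one would expect two influences to pull against each other. The forecaster reasoned that the ring position would offer H7 to the selenium oxygen at little conformational cost, while the exocyclic route would need the acetoxymethyl arm to rotate into place. It reasoned that the acetoxy oxygen beside C9 would also be unhelpful to an elimination toward that carbon. The forecaster thought that a double bond inside a four-membered ring would be considerably more costly than one outside it, and that part of this cost should already appear in the barrier. The forecaster judged that this penalty would outweigh the other influences, because ring angle compression should be felt directly in the forming double bond. It reasoned that the enol ester of path 1 would also gain some conjugation between the new double bond and the ester oxygen. The forecaster expected that path 1 would have the lower barrier, and that the opposing effects would partly cancel in the gap between the two.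

Energies are given in electronic energy at ωB97M-V/def2-TZVP//B3LYP-D3(BJ)/def2-SVP in the gas phase and a barrier is counted from the reactant at its lowest located minimum, unless something else is named. On the order of the two paths, the blind forecast that path 1 would have the lower barrier does not hold: the barrier in electronic energy above the reactant at its lowest located minimum at ωB97M-V/def2-TZVP//B3LYP-D3(BJ)/def2-SVP in the gas phase on path 1, 30.1 kcal/mol, is higher than that on path 2, 26.6 kcal/mol. The blind forecast of 2.5 kcal/mol for the gap by which path 1 would lie below the other, both barriers taken in electronic energy above the reactant at its lowest located minimum at ωB97M-V/def2-TZVP//B3LYP-D3(BJ)/def2-SVP in the gas phase, came out 6.0 kcal/mol too large.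

Path 2 is favoured over path 1, of the paths computed, and the barrier in electronic energy above the reactant at its lowest located minimum at ωB97M-V/def2-TZVP//B3LYP-D3(BJ)/def2-SVP in the gas phase of path 2 lies 3.5 kcal/mol below that of path 1. On the product side, where each path delivers its alkene and `C[Se]O`, the reaction energy in electronic energy between the separate, relaxed molecules of the two sides at ωB97M-V/def2-TZVP//B3LYP-D3(BJ)/def2-SVP in the gas phase on path 2, 6.8 kcal/mol, is higher than that on path 1, 4.5 kcal/mol.

Next come the two transition states. By bond order is meant the Wiberg bond order in the IAO basis, by charge the IAO charge, at B3LYP-D3(BJ)/def2-SVP. The transition state is central in both paths, and the two paths are about the same in the mean share of their change in bond order that the three forming and breaking bonds have made, the charge on C10, the charge on O4 and the synchronicity, all at the transition state. Within path 2, at the transition state of path 2, H7-C7 and H7-O4 are about equally far along.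

The charges left to compare sit on the transferred hydrogen, on the carbon that gives it up and on Se5. Path 1 shows 0.23 e on H9 at the transition state of path 1 and -0.12 e on C9. Path 2 shows 0.23 e on H7 at the transition state of path 2 and -0.29 e on C7. At selenium, the charge on Se5 at the transition state of path 2, 0.69 e, is more negative than that at the transition state of path 1, 0.73 e. Finally, the barrier in electronic energy above the reactant at its lowest located minimum at B3LYP-D3(BJ)/def2-SVP in the gas phase on path 1, 23.3 kcal/mol, is higher than that on path 2, 20.1 kcal/mol.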